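`COC/[CH:2]=[CH:5]/[CH:3]=[CH:7]/C.FC(F)C[CH:8]=[O:1]`

What does one change of group on C2 do to the ring-forming step between a diene and an aldehyde? The single change is the group on C2: methoxymethyl in one member, methoxy in the other, with the aldehyde the same in both. The methoxymethyl member is drawn as `COC/[CH:2]=[CH:5]/[CH:3]=[CH:7]/C.FC(F)C[CH:8]=[O:1]>>COC[C@H:2]1[CH:5]=[CH:3][C@@H:7](C)[C@H:8](CC(F)F)[O:1]1`, and the methoxy member as `CO/[CH:2]=[CH:5]/[CH:3]=[CH:7]/C.FC(F)C[CH:8]=[O:1]>>CO[C@H:2]1[CH:5]=[CH:3][C@@H:7](C)[C@H:8](CC(F)F)[O:1]1`. C2 is an atom that gains a bond, and the varied group sits right on it. In the methoxy member the oxygen of the group is bonded directly to C2; in the methoxymethyl member a methylene carbon stands between that oxygen and C2. C7-C8 forms and C2-O1 forms in the same step, and a six-membered ring closes through O1, C2, C5, C3, C7 and C8. C3-C5 rises to a double bond, while C2-C5, C3-C7 and C8-O1 each drop to a single bond.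

What does the change on C2 do to the barrier, and what does it do at each new bond in the transition state? Unless the sentence names something else, read every energy as electronic energy at ωB97M-V/def2-TZVP on geometries from B3LYP-D3(BJ)/def2-SVP in the gas phase and every barrier as measured from the separated molecules. The members are compared by their exo transition states, and the endo ones are left out. In the calculation, from the methoxy member to the methoxymethyl member the barrier in electronic energy above the separated molecules at ωB97M-V/def2-TZVP//B3LYP-D3(BJ)/def2-SVP in the gas phase goes up by 4.5 kcal/mol, from 18.6 kcal/mol to 23.1 kcal/mol.

Now the transition state of each member, one bond at a time. The charges are IAO charges and the bond orders are of Wiberg's kind, in the IAO basis, at B3LYP-D3(BJ)/def2-SVP. The place to start is C2-O1, the new bond that ends on the changed carbon. At C2 itself, the charge on C2 at the transition state of the methoxy member, 0.21 e, is more positive than that at the transition state of the methoxymethyl member, 0.01 e. At the other end of that bond, the charge on O1 at the transition state of the methoxy member, -0.52 e, is more negative than that at the transition state of the methoxymethyl member, -0.48 e. Turning to C7-C8 and to the progress of the new bonds, the two members are about the same in the mean share of their change in bond order that the two forming bonds have made, the charge on C7 and the charge on C8, all at the transition state.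

How evenly do the two bonds change? The synchronicity at the transition state of the methoxymethyl member, 0.85, is larger than that at the transition state of the methoxy member, 0.71. Set against each other, C7-C8 is further along than C2-O1 at the transition state of the methoxy member.

Where does the step end? The reaction energy in electronic energy between the separate, relaxed molecules of the two sides at ωB97M-V/def2-TZVP//B3LYP-D3(BJ)/def2-SVP in the gas phase for the methoxy member, -33.0 kcal/mol, is lower than that for the methoxymethyl member, -29.7 kcal/mol. One more pair of barriers closes the comparison, and here the barrier in electronic energy above the separated molecules at B3LYP-D3(BJ)/def2-SVP in the gas phase for the methoxy member, 12.2 kcal/mol, is lower than that for the methoxymethyl member, 16.2 kcal/mol.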